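The ring of atoms in which the bonds change is assembled from two molecules: `CN(C)C(=O)[CH:2]=[N+:1]=[N-:4].NC(=O)[CH:5]=[CH2:9]>>CN(C)C(=O)[C@@H:2]1[N:1]=[N:4][CH2:9][C@@H:5]1C(N)=O`. As drawn, from left to right, this step is a 1,3-dipolar cycloaddition of a diazo compound to an alkene. On the left stands the diazo compound `CN(C)C(=O)[CH:2]=[N+:1]=[N-:4]`, with the chain C2, N1, N4, a formal positive charge on N1 and a formal negative charge on N4. C2 carries one hydrogen and the dimethylamide group. The alkene `[CH2:9]=[CH:5]C(N)=O` is a primary amide: C5 bears the amide group and one hydrogen, and C9 is a methylene end. On the right stands one molecule, `CN(C)C(=O)[C@@H:2]1[N:1]=[N:4][CH2:9][C@@H:5]1C(N)=O`, with a five-membered ring of C2, N1, N4, C9 and C5. Two bonds form. C2-C5 joins the carbon of the diazo compound to the amide-bearing carbon of the alkene, and N4-C9 joins the terminal nitrogen to the methylene end. C2-N1 drops to a single bond, and C5-C9 drops to a single bond. The formal charges on N1 and N4 are gone on the product side. The two amide groups stand on the neighbouring ring atoms C2 and C5, and both of these atoms are stereocentres as drawn. For both reaction energies the reactant side's energy is taken off the product side's: a difference between the separate, relaxed molecules of the two sides; in this class two molecules become one; the level is B3LYP-D3(BJ)/def2-SVP in the gas phase, for geometries and harmonic frequencies too; each species counts as an ideal gas at 1 atm, 298.15 K. A correction of +19.6 kcal/mol leads from this step's reaction energy of -31.5 kcal/mol in electronic energy to -11.9 kcal/mol in free energy. +15.7 kcal/mol is the entropy term by itself: two freely moving molecules have become one, which trades translation and rotation for vibration; zero-point energy and thermal enthalpy make up the other +3.9 kcal/mol of the correction. Over 22,021 computed steps of every class in which two molecules become one (up to 28 non-hydrogen atoms), the corrections centre on a median of +18.1 kcal/mol, with four in five between +16.1 kcal/mol and +19.7 kcal/mol; so a step of no known class is estimated by its electronic reaction energy plus 18.1 kcal/mol, with 2.0 kcal/mol as the margin. The margin is too narrow for some kinds of joining, though, whose correction is only about 15 kcal/mol. For the 719 steps counted in this class alone the correction has a median of +18.4 kcal/mol and spans +17.2 kcal/mol to +19.5 kcal/mol in four cases of five; this step lies over that range. To estimate the reaction energy in free energy of a further step of this class, add 18.4 kcal/mol to its electronic reaction energy and allow 1.2 kcal/mol (how far that range reaches from its median); a margin here is on the correction alone, not on the reaction energy's own accuracy. On this step the coarser rule gives -13.4 kcal/mol against -11.9 kcal/mol computed: 1.5 kcal/mol apart, inside the coarser rule's margin of 2.0 kcal/mol. By the class's rule the estimate is -31.5 kcal/mol plus 18.4 kcal/mol, or -13.1 kcal/mol: a gap of 1.2 kcal/mol to the computed -11.9 kcal/mol, inside that rule's margin of 1.2 kcal/mol; here the class's rule comes nearer; since the class's margin is the longer side of the class's range, a step beyond the end nearer the median can still lie inside that margin.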